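In `C[CH:2]=[O:9]` the carbonyl carbon C2 bears a methyl group and one hydrogen and is doubly bonded to O9. In `C=[C:8]=[N:6]N` the central carbon C8 is cumulated: a terminal methylene group on one side, N6 on the other, and N6 in turn carries an amino group. The product `C=[C:8]1[O:9][CH:2](C)[N:6]1N` is a four-membered ring in which C2 is joined to N6 and O9 to C8, while the methylene group stays outside the ring as a double bond on C8. Reading the drawn structures against each other, C2-N6 forms and O9-C8 forms. C2-O9 drops to a single bond, and N6-C8 drops to a single bond. At the saddle point the reacting atoms form a ring of four atoms.

The saddle point and the minima on both sides of it were optimised at B3LYP-D3(BJ)/def2-SVP; every other level enters as a single point on those structures. How high is the climb from the two separate molecules to this saddle point? For the convention, what follows is electronic energy at B3LYP-D3(BJ)/def2-SVP in the gas phase wherever nothing else is named, with each barrier counted from the separated molecules. The calculation gives a 34.0 kcal/mol barrier in electronic energy above the separated molecules at B3LYP-D3(BJ)/def2-SVP in the gas phase.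

How does that number move when the level is changed and the structures are kept? The nearest relative by name comes next, and there the calculation gives a 38.6 kcal/mol barrier in electronic energy above the separated molecules at B3LYP/def2-SVP//B3LYP-D3(BJ)/def2-SVP in the gas phase. Stated as a shift, set against B3LYP-D3(BJ)/def2-SVP, B3LYP/def2-SVP//B3LYP-D3(BJ)/def2-SVP raises the barrier, counted from the separated molecules, by 4.6 kcal/mol, both in electronic energy in the gas phase. What does the remaining level, which differs in name on both sides of the slash, give for the same climb? The calculation gives a 35.6 kcal/mol barrier in electronic energy above the separated molecules at ωB97M-V/def2-TZVP//B3LYP-D3(BJ)/def2-SVP in the gas phase. As a shift, set against B3LYP-D3(BJ)/def2-SVP, ωB97M-V/def2-TZVP//B3LYP-D3(BJ)/def2-SVP raises the barrier, counted from the separated molecules, by 1.6 kcal/mol, both in electronic energy in the gas phase.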